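`C[C:3]#[N+:8][CH2-:4].C[C:6]#[C:5]c1ccc(C#N)cc1`

Let's begin with what stays the same in both reactions. One partner is common to the pair, `C[C:3]#[N+:8][CH2-:4]`. C3 carries a methyl group, C4 is the methylene end, and both sit on N8. The other partner always has a carbon-carbon triple bond, C5-C6, with a methyl group on C6.

Here is the reaction of the 4-cyanophenyl member: `C[C:3]#[N+:8][CH2-:4].C[C:6]#[C:5]c1ccc(C#N)cc1>>C[C:3]1=[N:8][CH2:4][C:6](C)=[C:5]1c1ccc(C#N)cc1`. Here is that of the benzyl member: `C[C:3]#[N+:8][CH2-:4].C[C:6]#[C:5]Cc1ccccc1>>C[C:3]1=[N:8][CH2:4][C:6](C)=[C:5]1Cc1ccccc1`. What do you see forming? Two bonds, C3-C5 and C4-C6. C3 and C4 are both joined to N8, so a ring closes through N8, and C5-C6 and C3-N8 are each drawn triple at the start and double at the end.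

What has been changed? One group, the one on C5. In the one reaction a 4-cyanophenyl group stands there, its ring joined straight to C5. In the other a benzyl group stands there, with a methylene between C5 and the ring. You should notice where this puts the change: right on an atom that gains a new bond. Two questions are now open. What does the swap do to the barrier? And what do you find at each transition state?

A word on the energies before we go on: the level is ωB97M-V/def2-TZVP//B3LYP-D3(BJ)/def2-SVP in the gas phase and the energies are given in electronic energy, unless something else is named; a barrier is counted from the complex of the two partners. How high is the barrier in each member? In the calculation, from the benzyl member to the 4-cyanophenyl member the barrier in electronic energy above the complex of the two partners at ωB97M-V/def2-TZVP//B3LYP-D3(BJ)/def2-SVP in the gas phase goes down by 2.0 kcal/mol, from 14.5 kcal/mol to 12.5 kcal/mol.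

Now to the transition states. Before we look at how far the bonds have come, take note: the bond orders are of Wiberg's kind, in the IAO basis, at B3LYP-D3(BJ)/def2-SVP. The group stands on C5. The bond to ask about now is C3-C5. How long is it? In the optimised structures, C3-C5 at the transition state of the 4-cyanophenyl member, 2.53 Å, is longer than that bond at the transition state of the benzyl member, 2.45 Å. How far has it come? Here you find that the share of its change in bond order that C3-C5 has made at the transition state of the benzyl member, 19%, is larger than that at the transition state of the 4-cyanophenyl member, 13%.

Then turn to the other new bond, C4-C6, at the carbon with the methyl group. How long is this one? C4-C6 at the transition state of the 4-cyanophenyl member, 2.42 Å, is shorter than that bond at the transition state of the benzyl member, 2.48 Å. And its bond order? Computed, the share of its change in bond order that C4-C6 has made at the transition state of the benzyl member, 20%, and that at the transition state of the 4-cyanophenyl member, 23%, are about the same.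

Now keep the two members apart for a moment and compare the bonds within each. For the benzyl member, C3-C5 at the transition state of the benzyl member, 2.45 Å, and C4-C6, 2.48 Å, are about the same, and at the transition state of the benzyl member, C4-C6 and C3-C5 are about equally far along. Then the 4-cyanophenyl member: C4-C6 at the transition state of the 4-cyanophenyl member, 2.42 Å, is shorter than C3-C5, 2.53 Å.

Where on the path do these structures stand? The transition state is early in both members. And where does each step end? On the computed path, the reaction energy in electronic energy between the minima at the two ends of the path at ωB97M-V/def2-TZVP//B3LYP-D3(BJ)/def2-SVP in the gas phase for the benzyl member, -90.6 kcal/mol, and that for the 4-cyanophenyl member, -90.3 kcal/mol, are about the same.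

How do the barrier and the C3-C5 distance at the transition state go together in this pair?

In this pair the lower barrier in electronic energy above the complex of the two partners at ωB97M-V/def2-TZVP//B3LYP-D3(BJ)/def2-SVP in the gas phase goes with the longer C3-C5 distance at the transition state.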